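Notes to self, reading the groups at the reacting atoms straight off the drawing: `O=C(C(F)(F)F)[C:8]#[N+:3][S-:5].CO[C@@H](C)[CH:2]=[O:9]>>CO[C@@H](C)[C@@H:2]1[S:5][N:3]=[C:8](C(=O)C(F)(F)F)[O:9]1`.

As drawn, from left to right, this step is a 1,3-dipolar cycloaddition of a nitrile sulfide to a carbonyl group.

On the left stand two molecules. One is the nitrile sulfide, a chain of C8, N3 and S5, drawn with a plus charge on N3 and a minus charge on S5; C8 carries a trifluoroacetyl group. The other is an aldehyde: C2 is its carbonyl carbon, double-bonded to O9 and carrying one hydrogen. Next to C2 stands a stereocentre bearing a methoxy group and a methyl group. On the right stands one molecule, `CO[C@@H](C)[C@H:2]1[O:9][C:8](C(=O)C(F)(F)F)=[N:3][S:5]1`, built on a five-membered ring of C2, S5, N3, C8 and O9.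

Two bonds form. C8-O9 is a new bond, joining the carbon end of the nitrile sulfide to the aldehyde oxygen. S5-C2 is a new bond too, joining the sulfur end to the aldehyde carbon. C8-N3, drawn triple on the left, drops to a double bond. O9-C2 drops to a single bond. No atom pair loses its bond altogether. The plus and minus charges on N3 and S5 are gone from the drawing of the product, which carries no formal charge. C2 is a stereocentre on the product side, drawn with a defined configuration.

A reaction energy here is the product side's energy less the reactant side's, taken between the separate, relaxed molecules of the two sides; everything here is at B3LYP-D3(BJ)/def2-SVP in the gas phase, the geometries and harmonic frequencies too; in this class two molecules become one.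

A correction of +3.7 kcal/mol leads from this step's reaction energy of -37.1 kcal/mol in electronic energy to -33.4 kcal/mol with zero-point energy.

Zero-point energy is what vibrations hold even at absolute zero; two molecules end as one, so free motion has turned into further vibrations, and the product side holds more zero-point energy.

For the 22,029 computed steps of whatever class in which two molecules become one, the largest with 28 non-hydrogen atoms, the correction has a median of +4.5 kcal/mol, and four in five lie between +3.4 kcal/mol and +5.6 kcal/mol; without a class to go by, the estimate is the electronic reaction energy plus 4.5 kcal/mol, give or take 1.1 kcal/mol. That margin comes from the classes counted, most of them cycloadditions, and holds less often outside them.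

In this class by itself 63 steps are counted: a median correction of +3.7 kcal/mol, with four in five from +3.1 kcal/mol to +4.6 kcal/mol; this step's own correction lies inside that range.

Knowing the class sharpens the estimate: add 3.7 kcal/mol to the electronic reaction energy of a further step to reach the one with zero-point energy, margin 0.9 kcal/mol, as far as that range reaches from the median; neither margin says how accurate a reaction energy is at this level: each measures the spread of the correction.

This step by the coarser rule: -32.6 kcal/mol, against -33.4 kcal/mol from the calculation, a gap of 0.8 kcal/mol, inside that rule's margin of 1.1 kcal/mol.

The class's rule on this step: -37.1 kcal/mol plus 3.7 kcal/mol gives -33.4 kcal/mol, which is the computed value to the tenth; on this step the class's rule is the closer of the two. With the geometries unchanged, a better level, ωB97M-V/def2-TZVP, gives this step an electronic reaction energy of -46.9 kcal/mol.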